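Student: What has to change in `CC[N+:2](=[CH2:4])[CH-:8][C:3]1=[C:5]([CH3:7])CCC1>>CC[N:2]([CH3:4])/[CH:8]=[C:3]1/CCC[C:5]1=[CH2:7]`?

Tutor: H7-C4 has to be made and H7-C7 has to be broken. The step drawn here, read from left to right, is a [1,6] shift of hydrogen from a methyl group, cis to the dipole on the far carbon of the vinyl group, to the methylene end of a vinyl azomethine ylide, giving an N-methyl-1-aminodiene. On the left stands the ylide. N2 carries a formal plus charge and an ethyl group; it is joined by a double bond to C4, a methylene carbon, and by a single bond to C8, which bears one hydrogen and the formal minus charge. C8 is attached to C3, and C3 is doubly bonded to C5. Both of these belong to a five-membered ring of carbon atoms, whose other three members are methylene carbons. C5 bears C7, a methyl carbon, and H7 is one of the three hydrogens on C7. On the right stands a neutral molecule with no formal charge on any atom. C4 is now a methyl carbon holding the former H7, and C7 is a methylene carbon with two hydrogens. N2-C4 drops to a single bond, and N2 is an amine nitrogen with three single bonds, to the ethyl group, C4 and C8. C3-C8 rises to a double bond, C5-C3 drops to a single bond, and C7-C5 rises to a double bond. Each ring carbon of this pair now has its double bond to an atom outside the ring, C8 on C3 and C7 on C5.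

A reaction energy is the difference between the reactant and the product, each at its lowest located minimum; one set of geometries, optimised at B3LYP-D3(BJ)/def2-SVP, serves both levels; electronic energies in the gas phase are used throughout. This step's reaction energy is -18.6 kcal/mol at B3LYP-D3(BJ)/def2-SVP and -23.4 kcal/mol at ωB97M-V/def2-TZVP: a shift of -4.8 kcal/mol. In this class, with 127 steps counted, the median shift is -4.5 kcal/mol and eight of ten fall between -5.7 kcal/mol and -3.3 kcal/mol; among those counted, this step lies inside that span. Given a further step of the class, the estimate of the reaction energy at ωB97M-V/def2-TZVP is the value at B3LYP-D3(BJ)/def2-SVP less 4.5 kcal/mol, with a margin of 1.2 kcal/mol, that span's farthest reach from its median; it is the shift's spread that the margin measures: how near either level comes to the true value is another matter. For this step the rule yields -18.6 kcal/mol less 4.5 kcal/mol, that is -23.1 kcal/mol, against -23.4 kcal/mol at ωB97M-V/def2-TZVP; the two values lie 0.3 kcal/mol apart, inside the margin; without the median shift the two values lie 4.8 kcal/mol apart.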